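Let us look at what sits on the two bridgeheads in the drawing on our board, `CC[C@:6]12[C@H](CC#N)C(C)(C)[C@H:8]([N:4]=[N:7]1)[N:5]=[N:9]2>>CC[C:6]1=[N:7][N:4]=[CH:8]C(C)(C)[C@H]1CC#N.[N:5]#[N:9]`. C6 carries an ethyl group, and its ring neighbour bears a cyanomethyl group. C8 carries a hydrogen, and its ring neighbour bears two methyl groups. Two bridges of two nitrogens each join C6 to C8: N7 with N4 in one, N9 with N5 in the other. Two bonds break, C6-N9 and N5-C8, and the pair N5 and N9 leaves as dinitrogen. In the same step C6-N7 and C8-N4 each rise to a double bond, N5-N9 rises to a triple bond, and N4-N7 drops to a single bond. What stays behind is a ring of six atoms, `CCC1=NN=CC(C)(C)[C@H]1CC#N`.

The step drawn here, read from left to right, is a retro-Diels-Alder loss of dinitrogen from the bridged adduct of an azine and an alkene or allene.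

Before we touch any number, let us retell how a forecaster read these structures. The forecaster expected a strongly downhill step because a very stable small molecule would depart. It reasoned that the transition state should therefore resemble the reactant and come early. The forecaster argued that a nitrogen bridge flanked by a second one should leave more easily than a hydrocarbon bridge, and it guessed a figure for the barrier from that. The forecaster judged that the bond to the quaternary C6 should be weaker than the one to the tertiary C8, so C6-N9 should stretch ahead of N5-C8. It expected the path to run in one stage, with one transition state and no intermediate.

Now we walk the path with the calculation in hand. For everything from here on, energies are given in electronic energy at B3LYP-D3(BJ)/def2-SVP in the gas phase and a barrier is counted from the minimum at the reactant end of the path, unless something else is named. Bond orders are Wiberg bond orders in the IAO basis.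

We put a finger on C6-N9 and N5-C8. 1% of the way along the stretch of the path in which the bonds change, the electronic energy at B3LYP-D3(BJ)/def2-SVP in the gas phase lies 2.0 kcal/mol above the minimum at the reactant end of the path; C6-N9 measures 1.55 Å (bond order 0.89), N5-C8 measures 1.51 Å (0.93).

Where does the transition state lie? The transition state comes at 30% of the stretch of the path in which the bonds change. Concerning the place of that saddle point, the blind forecast that the transition state would be early does not hold: at the transition state the two breaking bonds stand, on average, at 43% of their change in bond order; under 40% counts as early and over 60% as late, so it is central; the per cent of the stretch measures something else, the place on the way.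

How high is the climb? The climb comes out as a barrier of 12.7 kcal/mol in electronic energy above the minimum at the reactant end of the path at ωB97M-V/def2-TZVP//B3LYP-D3(BJ)/def2-SVP in the gas phase. On the path's own profile we read a barrier of 10.2 kcal/mol in electronic energy above the minimum at the reactant end of the path at B3LYP-D3(BJ)/def2-SVP in the gas phase. The blind forecast of 24.0 kcal/mol for the barrier in electronic energy above the minimum at the reactant end of the path at B3LYP-D3(BJ)/def2-SVP in the gas phase was 13.8 kcal/mol too high.

Do C6-N9 and N5-C8 change together or one after the other? C6-N9 is half changed at 32% of the stretch of the path in which the bonds change; N5-C8 is half changed at 36% of that stretch. The blind forecast that C6-N9 would change before N5-C8 along the path stays open: the calculation does not settle it.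

We come back to C6-N9 and N5-C8 once more, and to the nitrogens they hold. 49% of the way along the stretch of the path in which the bonds change, the electronic energy at B3LYP-D3(BJ)/def2-SVP in the gas phase lies 4.2 kcal/mol above the minimum at the reactant end of the path; C6-N9 measures 2.06 Å (bond order 0.25), N5-C8 measures 1.99 Å (0.30).

From the point at 49% of that stretch the energy has 38.2 kcal/mol yet to fall to the minimum at the product end of the path. The calculation gives a reaction energy of -34.0 kcal/mol in electronic energy between the minima at the two ends of the path at B3LYP-D3(BJ)/def2-SVP in the gas phase. The blind forecast that the path would run in one stage holds: the path runs in one stage.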